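Let us start with what sits on the reacting atoms in `C[S:7]CC1CC1.COC[CH2:6][Br:8]>>COC[CH2:6][S@+:7](C)CC1CC1.[Br-:8]`. On the left, S7 carries a methyl group and a cyclopropylmethyl group, and it bears no charge. C6 is a methylene end with Br8 on it, and the methylene next door bears a methoxy group. On the right, S7 carries three carbon groups and a positive charge, and the bromine stands alone as an anion. Read as drawn, S7-C6 forms and C6-Br8 breaks.

As drawn, from left to right, this step is a bimolecular alkylation of a sulfide by an alkyl halide to a sulfonium salt.

How high should this climb be, looking at the structures alone? The forecaster reasoned that S7 should attack C6 from the back side while the bromide leaves. It reasoned that this saddle point should carry partial charge separation. It expected the polar medium to stabilise that charge separation. It judged that the methoxy oxygen should have a small net effect on the barrier. It thought that the cyclopropyl ring should stay out of the reaction. The forecaster concluded that the barrier should sit where a neutral sulfide and a primary alkyl bromide normally sit in a polar medium.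

And the energy of the whole step? The forecaster reasoned that the new sulfur-carbon bond should be weaker than the carbon-bromine bond being broken. It expected the medium to compensate by stabilising the separated ions. It thought that the methoxy oxygen should slightly disfavour the cationic product. The forecaster concluded that the step should be mildly downhill in electronic energy.

Before any energy goes on the board, we fix our terms: the level is ωB97M-V/def2-TZVP//B3LYP-D3(BJ)/ma-def2-SVP (with p functions on hydrogen) in a conductor-like polarizable continuum model of acetonitrile and the energies are given in electronic energy, unless something else is named; a barrier is counted from the separated molecules; the geometries were optimised in that medium too. For the climb to the saddle point, the calculation gives a barrier in electronic energy above the separated molecules at ωB97M-V/def2-TZVP//B3LYP-D3(BJ)/ma-def2-SVP (with p functions on hydrogen) in a conductor-like polarizable continuum model of acetonitrile that comes to 18.6 kcal/mol. The blind forecast of 20.0 kcal/mol for the barrier in electronic energy above the separated molecules at ωB97M-V/def2-TZVP//B3LYP-D3(BJ)/ma-def2-SVP (with p functions on hydrogen) in a conductor-like polarizable continuum model of acetonitrile came out 1.4 kcal/mol too high, which counts as a hit.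

Now we keep the same saddle point and walk through the kinds of energy, one at a time. With the zero-point term included, we write a barrier in electronic energy with zero-point energy above the separated molecules at ωB97M-V/def2-TZVP//B3LYP-D3(BJ)/ma-def2-SVP (with p functions on hydrogen) in a conductor-like polarizable continuum model of acetonitrile that comes to 18.8 kcal/mol. The next entry on the board is a barrier in enthalpy above the separated molecules at ωB97M-V/def2-TZVP//B3LYP-D3(BJ)/ma-def2-SVP (with p functions on hydrogen) in a conductor-like polarizable continuum model of acetonitrile that comes to 19.1 kcal/mol.

What enters a rate constant is the next quantity on the board, the cost of reaching the saddle point at a stated temperature and standard state.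

Our first entry of that kind is a barrier in free energy (harmonic, 1 atm) above the separated molecules at ωB97M-V/def2-TZVP//B3LYP-D3(BJ)/ma-def2-SVP (with p functions on hydrogen) in a conductor-like polarizable continuum model of acetonitrile that comes to 29.6 kcal/mol. For the low modes we write a barrier in free energy (low modes after Grimme, 1 atm) above the separated molecules at ωB97M-V/def2-TZVP//B3LYP-D3(BJ)/ma-def2-SVP (with p functions on hydrogen) in a conductor-like polarizable continuum model of acetonitrile that comes to 31.3 kcal/mol. The standard state comes next, with a barrier in free energy (harmonic, 1 M) above the separated molecules at ωB97M-V/def2-TZVP//B3LYP-D3(BJ)/ma-def2-SVP (with p functions on hydrogen) in a conductor-like polarizable continuum model of acetonitrile that comes to 27.7 kcal/mol. Both choices at once leave us with a barrier in free energy (low modes after Grimme, 1 M) above the separated molecules at ωB97M-V/def2-TZVP//B3LYP-D3(BJ)/ma-def2-SVP (with p functions on hydrogen) in a conductor-like polarizable continuum model of acetonitrile that comes to 29.5 kcal/mol.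

Now we hold the geometries still and vary only the method. With the saddle point and the minima on both sides kept as optimised at B3LYP-D3(BJ)/ma-def2-SVP (with p functions on hydrogen), the barrier in electronic energy above the separated molecules in a conductor-like polarizable continuum model of acetonitrile comes to 12.4 kcal/mol at B3LYP-D3(BJ)/ma-def2-SVP (with p functions on hydrogen), 12.6 kcal/mol at B3LYP-D3(BJ)/def2-TZVP, 15.7 kcal/mol at PBE0-D3(BJ)/def2-TZVP and 18.6 kcal/mol at ωB97M-V/def2-TZVP.

Where does the step lead, once the bromide has gone?

The step ends with a reaction energy in electronic energy between the separate, relaxed molecules of the two sides at ωB97M-V/def2-TZVP//B3LYP-D3(BJ)/ma-def2-SVP (with p functions on hydrogen) in a conductor-like polarizable continuum model of acetonitrile that comes to -8.5 kcal/mol. The blind forecast of -5.0 kcal/mol for the reaction energy in electronic energy between the separate, relaxed molecules of the two sides at ωB97M-V/def2-TZVP//B3LYP-D3(BJ)/ma-def2-SVP (with p functions on hydrogen) in a conductor-like polarizable continuum model of acetonitrile came out 3.5 kcal/mol too high. The path itself has a reaction energy in electronic energy between the minima at the two ends of the path at ωB97M-V/def2-TZVP//B3LYP-D3(BJ)/ma-def2-SVP (with p functions on hydrogen) in a conductor-like polarizable continuum model of acetonitrile that comes to -11.1 kcal/mol. The geometry's own method has a reaction energy in electronic energy between the minima at the two ends of the path at B3LYP-D3(BJ)/ma-def2-SVP (with p functions on hydrogen) in a conductor-like polarizable continuum model of acetonitrile that comes to -11.1 kcal/mol.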